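I begin at the reactant end, where every bond is still as drawn. The reaction in front of me is `CC(C)(C)OC(=O)[CH:9]=[N+:4]=[N-:5].FC[C:6]#[CH:7]>>CC(C)(C)OC(=O)[C@H:9]1[N:4]=[N:5][CH:7]=[C:6]1CF`. As drawn, from left to right, this step is a 1,3-dipolar cycloaddition of a diazo compound to an alkyne.

I read the left side. C9 carries the ester group and one hydrogen. C9 is double-bonded to N4. N4 carries the positive formal charge, and N5, at the end of the chain, carries the negative one. Now the second molecule. C6 and C7 share a triple bond. C6 carries the fluoromethyl group and C7 carries a hydrogen.

Now the right side. I walk round the ring: C9, N4, N5, C7, C6, and back to C9. That makes a ring of five atoms. The ester group stays on C9, and the fluoromethyl group stays on C6. C9 now has bonds to N4, C6, the ester carbon and its hydrogen. C7 has bonds to N5, C6 and its hydrogen.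

I fix the changes. C9-C6 forms. N5-C7 forms. Those are the two new bonds. C9-N4 drops to a single bond. C6-C7 is triple on the left and double on the right. N4-N5 is drawn double on both sides.

My measures come next. The charges are IAO charges and the bond orders are of Wiberg's kind, in the IAO basis. Unless something else is named, an energy here is an electronic energy at B3LYP-D3(BJ)/def2-SVP in the gas phase and a barrier is counted from the complex of the two partners.

I go along the path now. Where does the transition state lie? The transition state is reached at 35% of the stretch of the path in which the bonds change. I look at C9 and C6 there, and at N5 and C7. The point at 35% of the stretch of the path in which the bonds change has an electronic energy at B3LYP-D3(BJ)/def2-SVP in the gas phase of 20.8 kcal/mol above the complex of the two partners, with 2.27 Å for C9-C6 (bond order 0.29), 2.18 Å for N5-C7 (0.32).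

How high is that climb? The calculation gives a barrier of 20.8 kcal/mol in electronic energy above the complex of the two partners at B3LYP-D3(BJ)/def2-SVP in the gas phase. Beside it stands a barrier of 22.4 kcal/mol in electronic energy above the complex of the two partners at ωB97M-V/def2-TZVP//B3LYP-D3(BJ)/def2-SVP in the gas phase.

Is this transition state early or late? Early or late is judged here by the bond orders: on average the two forming bonds have come 29% of their way at the transition state (early under 40%, late over 60%), which makes it early; the place on the way, in per cent of the stretch, is a second measure.

I turn to the two new bonds. Do C9-C6 and N5-C7 change together, or one after the other? Along the path C9-C6 and N5-C7 change together. I note the form of the path as well: along the path the bonds change in one stage.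

Where does each new bond reach the middle of its change? C9-C6 reaches half of its change at 50% of the stretch of the path in which the bonds change, and N5-C7 reaches half of its change at 52% of that stretch.

Then I return to C9 and C6, and to N5 and C7. The point at 97% of the stretch of the path in which the bonds change has an electronic energy at B3LYP-D3(BJ)/def2-SVP in the gas phase of 29.4 kcal/mol below the complex of the two partners, with 1.58 Å for C9-C6 (bond order 0.95), 1.53 Å for N5-C7 (1.03).

From the point at 97% of that stretch the energy has 11.2 kcal/mol yet to fall to the minimum at the product end of the path. The calculation puts the step at a reaction energy of -40.6 kcal/mol in electronic energy between the minima at the two ends of the path at B3LYP-D3(BJ)/def2-SVP in the gas phase.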